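`[CoH:6]<-1(<-[C-]#[O+])(<-[CH2:5]=[CH:3]1[C@@](N(C(c1cnccc1)=O)C1CC1)(C(=O)NCC=C)CC)(<-[P:2](C)(C)C)<-[C-:1]#[O+]`

I start with the groups next to the metal, Co6, in this step: `[CoH:6]<-1(<-[C-]#[O+])(<-[CH2:5]=[CH:3]1[C@@](N(C(c1cnccc1)=O)C1CC1)(C(=O)NCC=C)CC)(<-[P:2](C)(C)C)<-[C-:1]#[O+]>>[Co:6](<-[P:2](C)(C)C)(<-[C-:1]#[O+])([CH2:5][CH2:3][C@](C(NCC=C)=O)(N(C1CC1)C(=O)c1cccnc1)CC)<-[C-]#[O+]`. The ligands of Co6 at the start include trimethylphosphine and two carbon monoxide ligands. H6 also sits on Co6, and the alkene C3-C5 is held side-on by the metal. C5 is the terminal carbon of that alkene. C3 carries a quaternary carbon with an ethyl group, an allyl amide and a nitrogen that holds a cyclopropyl ring and a pyridine carbonyl group. At the start P2 stands beside H6 on Co6, and at the end it still stands beside H6. The step is a hydride shift from cobalt to the inner carbon of a bound alkene. I mark the atoms that move. C3-H6 forms while Co6-H6 and Co6-C3 turn into an agostic contact. The drawing omits it, but at the end H6 and C3 are still held by Co6, an agostic contact. OrbMol v2 (a neural network potential) provided the coordinates and energies; OrbMol v2 approximates ωB97M-V/def2-TZVPD, and a small network trained at that level on similar steps corrected energies and geometries alike. In the final drawing C5 alone is drawn on Co6 as an alkyl. The complex was taken as a singlet at all three points. One arrangement of the ligands was computed, and no other reactive group of the molecule was tested.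

The forecaster was given the drawing, the kind of step, the method and a note on the starting form, and no number. The forecaster read the start as a crowded metal hydride, in which the carbon monoxide ligands drew electron density from the metal and left H6 mobile, while the trimethylphosphine donated and firmed the metal's hold on the alkene. It reasoned that the alkene had to turn about its bond to the metal first, and it judged that this turning carried much of the barrier, with the hydrogen transfer itself intrinsically easy on cobalt. It expected little heavy-atom motion and a modest barrier. It reasoned that the crowded quaternary centre on C3 weakened the alkene's hold and hindered the turn, and that delivering H6 to C3 relieved strain by moving that bulk away from the metal. Against this, it weighed an unsaturated alkyl product that lost the alkene's hold and gained only a carbon-hydrogen bond and a metal-carbon bond, with perhaps a weak agostic contact, and it settled on a slightly downhill step. It placed the saddle point early to central, with Co6-H6 stretched only a little and C3-H6 still long, the hydrogen largely held by the metal.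

I turn to what the calculation found. Counting starts at the first minimum, in gas-phase electronic energy. This step has a barrier that comes to 8.1 kcal/mol. A single initial conformer underlies the barrier. On the barrier the forecaster said 11.0 kcal/mol, which is 2.9 kcal/mol too high. Counted from the start, the final form is 5.7 kcal/mol lower. On the end minus the start the forecaster named -3.0 kcal/mol, which is 2.7 kcal/mol too high. Zero-point energy is not part of the electronic energies, while a hydrogen moves in this step.

What does the hydrogen do on the metal side? Co6-H6 is 1.47 Å at the start, 1.49 Å at the saddle point and 1.76 Å at the end. The forecast of 1.54 Å for Co6-H6 in the transition state lay 0.05 Å too long. And on the carbon side? C3-H6 moves from 1.75 Å in the transition structure to 1.16 Å at the end. The forecast of 1.70 Å for C3-H6 in the transition structure proved 0.05 Å too short. What happens between the metal and C3? Co6-C3 runs from 2.07 Å through 2.11 Å at the transition state to 2.22 Å. Next I follow the alkene. C3-C5 reads 1.41 Å in the transition state, against 1.40 Å at the start and 1.50 Å at the end, and Co6-C5 passes from 2.04 Å in the transition structure to 1.96 Å at the end. How does the alkene sit on its way across? The alkene starts turned across the bond from Co6 to H6 and has not fully lined up at the saddle point. The phosphine and the labelled carbon monoxide come last. Co6-P2 moves from 2.16 Å through 2.19 Å at the saddle to 2.21 Å, and Co6-C1 passes from 1.79 Å through 1.78 Å at the transition state to 1.75 Å. The drawing fixed which carbon ends on cobalt, and the calculation did not choose it.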